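Two substituents sit beside the reacting atoms of this case, `CCC[C:4]#[N+:6][S-:5].c1cc([CH:3]=[CH2:2])co1>>CCC[C:4]1=[N:6][S:5][C@@H:3](c2ccoc2)[CH2:2]1`. A propyl group stands on C4, the carbon at one end of a chain of three atoms, in which C4 is triply bonded to N6 and N6 is singly bonded to S5. As drawn, N6 bears a formal positive charge and S5 a formal negative one, and the molecule `CCCC#[N+][S-]` is a nitrile sulfide. The other molecule, `[CH2:2]=[CH:3]c1ccoc1`, is a vinyl furan. Its inner vinyl carbon, C3, bears one hydrogen and the furan ring, attached through a ring carbon that has no bond to the ring oxygen. Its outer vinyl carbon, C2, is a methylene end with two hydrogens and no substituent. The furan ring therefore stands directly on one of the reacting carbons, and the propyl group stands directly on another.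

The chain offers two end atoms, C4 and S5, and the vinyl unit offers two end atoms, C2 and C3, so the ends can pair in two ways. The drawn product, `CCC[C:4]1=[N:6][S:5][C@@H:3](c2ccoc2)[CH2:2]1`, shows which pairing this step takes: C4 is joined to the methylene carbon C2, and S5 is joined to C3, the carbon bearing the furan ring. Two bonds form, C4-C2 and S5-C3. The product ring has five atoms: C4, N6, S5, C3 and C2. In that ring, N6 stands between C4 and S5 and keeps its bond to S5. C2-C3 drops to a single bond. C4-N6, drawn triple in the nitrile sulfide, is drawn double in the product, and the product carries no formal charges. No hydrogen changes its place, C2 remains a methylene group, and C3 is now a stereocentre, drawn with a single configuration. The propyl chain and the furan ring are drawn unchanged.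

No structure was relaxed in a solvent: each number there rests on single points at the gas-phase geometries and is set against the gas phase; energies are electronic, at B3LYP-D3(BJ)/def2-SVP, the barrier counted from the complex of the two partners; 0.5 kcal/mol or less counts as about the same. For this ring closure the calculation arrives at a barrier of 14.6 kcal/mol in the gas phase. In the conductor-like model acetonitrile lowers the barrier by 0.4 kcal/mol and toluene lowers it by 0.2 kcal/mol: both count as about the same as in the gas phase. In SMD acetonitrile lowers the barrier by 0.4 kcal/mol and toluene lowers it by 0.1 kcal/mol: both count as about the same as in the gas phase. The conductor-like model and SMD lie within 0.5 kcal/mol of each other in the barrier, for each solvent. By charge is meant the IAO charge. The labelled atoms are, as drawn, the vinyl carbons C2 and C3, the propyl-bearing carbon C4, the sulfur S5 and the nitrogen N6; C4-C2 and S5-C3 form, C2-C3 drops to a single bond, and C4-N6 goes from drawn triple to drawn double. At the transition state the labelled atoms bear about as much charge, signs aside, as at the reactant end of the path. Take 100 steps computed alike whose labelled atoms bear about as much charge, signs aside, at the transition state: acetonitrile in the conductor-like model lowers the barrier in 48 of them, leaves it about the same in 35 and raises it in 17; this step is among the 35 with about the same barrier; in SMD acetonitrile leaves this step's barrier about the same.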